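`C/[CH:3]=[CH:1]/[CH2:4][B-:6](F)(F)[N+:9](C(F)F)=[CH2:8]`

C3-C8 has to be made and C4-B6 has to be broken in `C/[CH:3]=[CH:1]/[CH2:4][B-:6](F)(F)[N+:9](C(F)F)=[CH2:8]>>C[C@@H:3]([CH2:8][N:9](C(F)F)[B:6](F)F)[CH:1]=[CH2:4]`. As drawn, from left to right, this step is a transfer of the allyl group from boron to the imine carbon within the adduct of an allylborane with an imine, over a ring of six, giving an aminoborane. Before asking for any energy, a sceptic checks the drawing atom by atom. In the reactant, B6 carries two fluorine atoms and C4, and it is bonded to N9. N9 bears the difluoromethyl group and is doubly bonded to C8, a methylene end. B6 has a formal negative charge and N9 a formal positive one; the product as drawn shows neither charge. C4 is joined to C1, and C1 is doubly bonded to C3, which bears the methyl group. In the drawing, C3-C1 drops to a single bond, C1-C4 rises to a double bond and N9-C8 drops to a single bond. At the transition state, the reacting atoms C3, C1, C4, B6, N9 and C8 form a ring of six, a boat.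

Three questions remain open. How high does the saddle point stand? Does one number describe it, whichever level evaluates the same structures? Where does the step end? A barrier means little until we know what it counts, so that comes next: unless the sentence names something else, read every energy as electronic energy at ωB97M-V/def2-TZVP on geometries from B3LYP-D3(BJ)/def2-SVP in the gas phase and every barrier as measured from the reactant at its lowest located minimum. For this saddle point, the calculation finds a barrier of 8.2 kcal/mol at ωB97M-V/def2-TZVP//B3LYP-D3(BJ)/def2-SVP in the gas phase, in electronic energy, above the reactant at its lowest located minimum.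

What happens when the structures stay fixed and the level changes? One set of structures, the saddle point and the minima on both sides as optimised at B3LYP-D3(BJ)/def2-SVP, gives a barrier in electronic energy above the reactant at its lowest located minimum in the gas phase of 4.6 kcal/mol at B3LYP-D3(BJ)/def2-SVP, 7.2 kcal/mol at B3LYP/6-31G(d), 7.6 kcal/mol at M06-2X/def2-TZVP, 7.6 kcal/mol at ωB97X-D/6-311+G(d,p) and 8.2 kcal/mol at ωB97M-V/def2-TZVP. How far does each level stand from the one that supplied the geometries? First, from B3LYP-D3(BJ)/def2-SVP to B3LYP/6-31G(d)//B3LYP-D3(BJ)/def2-SVP the barrier, counted from the reactant at its lowest located minimum, rises by 2.6 kcal/mol; both barriers are in electronic energy in the gas phase. Second, from B3LYP-D3(BJ)/def2-SVP to M06-2X/def2-TZVP//B3LYP-D3(BJ)/def2-SVP the barrier, counted from the reactant at its lowest located minimum, rises by 3.0 kcal/mol; both barriers are in electronic energy in the gas phase. Third, from B3LYP-D3(BJ)/def2-SVP to ωB97X-D/6-311+G(d,p)//B3LYP-D3(BJ)/def2-SVP the barrier, counted from the reactant at its lowest located minimum, rises by 3.0 kcal/mol; both barriers are in electronic energy in the gas phase.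

That leaves the end of the path, the aminoborane. The step has a -32.3 kcal/mol reaction energy at B3LYP-D3(BJ)/def2-SVP in the gas phase, in electronic energy, between the minima at the two ends of the path. It also has a -34.1 kcal/mol reaction energy at ωB97M-V/def2-TZVP//B3LYP-D3(BJ)/def2-SVP in the gas phase, in electronic energy, between the minima at the two ends of the path.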